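`C[n:6]1[n:9][n:7][c:4](-c2cccc(C(F)(F)F)c2)[n:2]1`

A methyl group sits on N6 and a phenyl group bearing a trifluoromethyl group at a meta position sits on C4 in `C[n:6]1[n:9][n:7][c:4](-c2cccc(C(F)(F)F)c2)[n:2]1>>C[N-:6][N+:2]#[C:4]c1cccc(C(F)(F)F)c1.[N:9]#[N:7]`. The step drawn here, read from left to right, is a loss of dinitrogen from a 2,5-disubstituted tetrazole to a nitrile imine.

The reactant `C[n:6]1[n:9][n:7][c:4](-c2cccc(C(F)(F)F)c2)[n:2]1` is a neutral five-membered ring of four nitrogen atoms and one carbon atom. In ring order its atoms are N6, N9, N7, C4 and N2, and N2 is bonded to N6 as well. N6 is therefore flanked by N9 and N2 and carries the methyl group. C4 is flanked by N7 and N2 and carries the aryl group. N9, N7 and N2 carry no substituent, and no formal charge is drawn on any atom of the ring.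

Two ring bonds break: C4-N7 and N6-N9. These two bonds lie on either side of the pair N9 and N7, so that pair separates from the ring as a single fragment, with the two atoms still bonded to one another. That fragment is the second product, `[N:9]#[N:7]`, and N9-N7 is drawn there as a triple bond.

The other three ring atoms make up the open chain of `C[N-:6][N+:2]#[C:4]c1cccc(C(F)(F)F)c1`, in which the nitrogen-nitrogen bond between N6 and N2 is retained from the ring. New in this chain is the triple bond drawn for C4-N2, with a formal positive charge on N2 and a formal negative charge on N6. C4 now has N2 as its only nitrogen neighbour. The methyl carbon, the phenyl ring and the trifluoromethyl group keep every bond as drawn.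

Counted from the minimum at the reactant end of the path; in this class one molecule passes through the saddle point; all at B3LYP-D3(BJ)/def2-SVP, geometries and harmonic frequencies too, as an ideal gas at 298.15 K and 1 atm. A Gibbs free energy of activation adds to the electronic barrier the changes in zero-point energy, thermal enthalpy and, times minus the temperature, entropy. 44.6 kcal/mol in electronic energy, 39.5 kcal/mol in free energy: a correction of -5.1 kcal/mol. By itself the entropy term is -1.9 kcal/mol: on one molecule's way to the saddle point, translation and nearly all rotation stay as they were. In the 56 reactions counted for this class the median correction is -4.3 kcal/mol, four in five from -4.9 kcal/mol to -3.9 kcal/mol; here it lies under that range. For a further reaction of the class: its electronic barrier less 4.3 kcal/mol, margin 0.6 kcal/mol: enough in at least four of five counted reactions. Here: 40.3 kcal/mol with the median correction, 39.5 kcal/mol by the calculation: 0.8 kcal/mol apart, outside the margin.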